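The structures in `CCC[C-:6]([N+:8]#[C:3]C)[CH:4]=[C:5](C)[CH3:9]>>CCC[C:6](/[N:8]=[CH:3]/C)=[CH:4]/[C:5](C)=[CH2:9]` place a propyl group on C6, a methyl group on C3, and two methyl groups on C5, one of which is C9, the carbon that carries H9 on the left. C6 bears the formal negative charge and N8 the formal positive charge, and N8 stands between C6 and C3. C4 links C6 to C5. On the right, the former H9 is bonded to C3, C9 is a methylene end, and neither N8 nor C6 carries a formal charge.

The step drawn here, read from left to right, is a [1,6] shift of hydrogen from a methyl group, cis to the dipole on the far carbon of the vinyl group, to the nitrile carbon of a C-vinyl nitrile ylide, giving a 2-azatriene.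

As drawn, the H9-C9 bond breaks and the H9-C3 bond forms. C3-N8 drops from a triple to a double bond, C4-C6 rises to a double bond, C5-C4 drops to a single bond, and C9-C5 rises to a double bond. The saddle point and the minima on both sides were optimised at B3LYP-D3(BJ)/def2-SVP, and every other level discussed here is a single point on those structures.

Two questions stay open. How high does the saddle point stand above the reactant, and what reaction energy goes with it? And how far do those numbers differ from one level to another on the same structures?

What follows is electronic energy at B3LYP-D3(BJ)/def2-SVP in the gas phase, with each barrier counted from the reactant at its lowest located minimum, wherever nothing else is named. The calculation places the step at an 11.2 kcal/mol barrier in electronic energy above the reactant at its lowest located minimum at B3LYP-D3(BJ)/def2-SVP in the gas phase. Its two ends are separated by a reaction energy that comes to -21.8 kcal/mol in electronic energy between the reactant and the product, each at its lowest located minimum at B3LYP-D3(BJ)/def2-SVP in the gas phase.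

The next level to consider is M06-2X/6-311+G(d,p). The saddle point here stands at a 14.8 kcal/mol barrier in electronic energy above the reactant at its lowest located minimum at M06-2X/6-311+G(d,p)//B3LYP-D3(BJ)/def2-SVP in the gas phase, and the two ends are separated by a reaction energy that comes to -24.2 kcal/mol in electronic energy between the reactant and the product, each at its lowest located minimum at M06-2X/6-311+G(d,p)//B3LYP-D3(BJ)/def2-SVP in the gas phase. From B3LYP-D3(BJ)/def2-SVP to M06-2X/6-311+G(d,p)//B3LYP-D3(BJ)/def2-SVP the barrier, counted from the reactant at its lowest located minimum, rises by 3.6 kcal/mol; both barriers are in electronic energy in the gas phase.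

The same functional then appears with another basis set, as M06-2X/def2-TZVP. This combination yields a 15.3 kcal/mol barrier in electronic energy above the reactant at its lowest located minimum at M06-2X/def2-TZVP//B3LYP-D3(BJ)/def2-SVP in the gas phase, along with a reaction energy that comes to -24.1 kcal/mol in electronic energy between the reactant and the product, each at its lowest located minimum at M06-2X/def2-TZVP//B3LYP-D3(BJ)/def2-SVP in the gas phase. From B3LYP-D3(BJ)/def2-SVP to M06-2X/def2-TZVP//B3LYP-D3(BJ)/def2-SVP the barrier, counted from the reactant at its lowest located minimum, rises by 4.1 kcal/mol; both barriers are in electronic energy in the gas phase.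

That basis set remains in place for the remaining level, which brings in another functional, ωB97M-V/def2-TZVP. For this level the calculation has a 14.6 kcal/mol barrier in electronic energy above the reactant at its lowest located minimum at ωB97M-V/def2-TZVP//B3LYP-D3(BJ)/def2-SVP in the gas phase, along with a reaction energy that comes to -24.9 kcal/mol in electronic energy between the reactant and the product, each at its lowest located minimum at ωB97M-V/def2-TZVP//B3LYP-D3(BJ)/def2-SVP in the gas phase. From B3LYP-D3(BJ)/def2-SVP to ωB97M-V/def2-TZVP//B3LYP-D3(BJ)/def2-SVP the barrier, counted from the reactant at its lowest located minimum, rises by 3.4 kcal/mol; both barriers are in electronic energy in the gas phase.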